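`CO[B:2](OC)[CH2:1][C:5]#[CH:9].CCC[CH:6]=[O:4]`

Which of C9-C6, B2-O4 and C1-B2 have to be made and which broken in `CO[B:2](OC)[CH2:1][C:5]#[CH:9].CCC[CH:6]=[O:4]>>CCC[C@H:6]([CH:9]=[C:5]=[CH2:1])[O:4][B:2](OC)OC`?

The step drawn here, read from left to right, is a propargylboration of an aldehyde, in which the far end of the triple bond takes the carbonyl carbon over a ring of six.

Take the left side, one molecule at a time. `CO[B:2](OC)[CH2:1][C:5]#[CH:9]` is a boronic ester: B2 carries two methoxy groups and the methylene carbon C1, C1 is bonded to C5, and C5 is triple-bonded to the terminal carbon C9, which bears one hydrogen. `CCC[CH:6]=[O:4]` is butanal: C6 is the aldehyde carbon, double-bonded to O4, with one hydrogen and a propyl chain.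

The right side holds a single molecule, `CCC[C@H:6]([CH:9]=[C:5]=[CH2:1])[O:4][B:2](OC)OC`. Two bonds are new there: C9-C6 forms between the alkyne end and the carbonyl carbon, and B2-O4 forms between boron and the carbonyl oxygen. C1-B2 breaks, and C1 ends up as a terminal methylene. C5-C1 rises to a double bond, and C9-C5 is drawn as a double bond too, giving an allene across C1, C5 and C9. O4-C6 drops to a single bond. C6 now carries a hydrogen, the propyl chain, O4 and C9, and it is a stereocentre, drawn with a defined configuration. The product is a borate ester: B2 bears O4 and the two methoxy oxygens.

A reaction energy is the difference between the separate, relaxed molecules of the two sides; one set of geometries, optimised at B3LYP-D3(BJ)/def2-SVP, serves both levels; the comparison is of electronic energies in the gas phase. For this step the calculation gives a reaction energy of -44.9 kcal/mol at M06-2X/def2-TZVP and of -43.5 kcal/mol at ωB97M-V/def2-TZVP, a shift of +1.4 kcal/mol. Over 34 counted steps of this class, the median shift is +1.7 kcal/mol and eight of ten fall between +1.4 kcal/mol and +2.3 kcal/mol; this step is among those counted and lies at the lower end of that span. With a further step of this class in hand, the class's rule gives that step's reaction energy at ωB97M-V/def2-TZVP as the one at M06-2X/def2-TZVP plus 1.7 kcal/mol, give or take 0.6 kcal/mol, as far as that span reaches from the median; what the margin covers is the shift's spread among the counted steps, not the error of either level. For this step the rule yields -44.9 kcal/mol plus 1.7 kcal/mol, that is -43.2 kcal/mol; the calculation at ωB97M-V/def2-TZVP has -43.5 kcal/mol; the two values lie 0.3 kcal/mol apart, inside the margin.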